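Which bonds have to be made and broken in `C[C:4](C)=[C:6]=O.CCC[CH:1]=[O:7]>>CCC[C@@H:1]1[C:4](C)(C)[C:6](=O)[O:7]1`? As drawn, from left to right, this step is a [2+2] cycloaddition of a ketene with a carbonyl compound to a beta-lactone. You can read the answer off the labels. Two bonds form: C4-C1 joins carbon to carbon, and C6-O7 joins carbon to oxygen. Two double bonds are involved as well: C4-C6 drops to a single bond, and C1-O7 drops to a single bond.

What are the two molecules? On the left stands `C[C:4](C)=[C:6]=O`, dimethylketene. Look at its chain of three heavy atoms: C4 carries two methyl groups and a double bond to C6, and C6 carries a second double bond, to an oxygen that bears no label. C4 has no hydrogen, and C6 has no substituent at all beyond these two double bonds. The other molecule is `CCC[CH:1]=[O:7]`, butanal, an aldehyde. Its C1 carries one hydrogen, a propyl chain and the double bond to O7.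

Which atom meets which? The labels pair C4 with C1 and C6 with O7, so each end of the reacting double bond in the aldehyde finds its own partner in the ketene.

And what is new in the product, `CCC[C@H:1]1[O:7][C:6](=O)[C:4]1(C)C`? It has a ring of four atoms: C1, C4, C6 and O7. C4 now has four carbon neighbours, and C1 is a stereocentre, drawn with one configuration. O7 is the ring oxygen, and C6 holds the unlabelled oxygen as a carbonyl group outside the ring.

Barriers from the separated molecules, in electronic energy, in the gas phase, on geometries optimised at B3LYP-D3(BJ)/def2-SVP. +4.4 kcal/mol: by so much this step's barrier moves from B3LYP-D3(BJ)/def2-SVP, 22.0 kcal/mol, to ωB97M-V/def2-TZVP, 26.4 kcal/mol. Eight of ten of the 357 steps of its class computed alike show a move between +3.5 kcal/mol and +6.6 kcal/mol, with a median of +4.8 kcal/mol: this step lies inside that span. A next step of this class computed alike: its barrier at B3LYP-D3(BJ)/def2-SVP plus the class's median, give or take 1.8 kcal/mol, is what to expect at ωB97M-V/def2-TZVP: it held in eight of ten or more of these steps. On this step itself 22.0 kcal/mol with the median added gives 26.8 kcal/mol, 0.4 kcal/mol from the 26.4 kcal/mol at ωB97M-V/def2-TZVP: within that allowance.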